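Notes on this ketene pair, for later. The bonds that change in `CO[CH:1]=[C:2]=O.CC(C(C)C)=[C:9]=[O:8]>>CO[C@H:1]1[C:2](=O)[O:8]/[C:9]1=C(\C)C(C)C`: C1-C9 forms, C2-O8 forms, C1-C2 drops to a single bond and C9-O8 drops to a single bond.

Reading the labels carefully, because this is where I slip. C1 carries the methoxy group and one hydrogen. C2 is the central carbon of that ketene, and its own oxygen stays on it as a carbonyl oxygen. C9 is the central carbon of the other ketene, and O8 is the oxygen on C9. The double bond from C9 to the carbon with the methyl and isopropyl groups stays in the product, now outside the ring. C1, C2, O8 and C9 make up a four-membered ring as drawn, with C1 joined to C9 and C2 joined to O8.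

As drawn, from left to right, this step is a [2+2] cycloaddition of two ketenes to a 4-alkylidene beta-lactone (the diketene type).

The saddle point and the minima on both sides were optimised at B3LYP-D3(BJ)/def2-SVP, and every other level in these notes is a single point on those geometries. Open questions: how high is the barrier, what is the reaction energy, and how far do those two numbers differ from level to level?

The level is B3LYP-D3(BJ)/def2-SVP in the gas phase and the energies are given in electronic energy, unless something else is named; a barrier is counted from the separated molecules.

The starting point for this step is a barrier of 12.2 kcal/mol in electronic energy above the separated molecules at B3LYP-D3(BJ)/def2-SVP in the gas phase. Beside it stands a -41.6 kcal/mol reaction energy in electronic energy between the separate, relaxed molecules of the two sides at B3LYP-D3(BJ)/def2-SVP in the gas phase. Every shift below is counted against that barrier.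

Now keep the functional and change the basis set. What barrier comes out? The calculation has a barrier of 14.6 kcal/mol in electronic energy above the separated molecules at B3LYP-D3(BJ)/def2-TZVP//B3LYP-D3(BJ)/def2-SVP in the gas phase. With it comes a -34.9 kcal/mol reaction energy in electronic energy between the separate, relaxed molecules of the two sides at B3LYP-D3(BJ)/def2-TZVP//B3LYP-D3(BJ)/def2-SVP in the gas phase. In electronic energy in the gas phase, the change from B3LYP-D3(BJ)/def2-SVP to B3LYP-D3(BJ)/def2-TZVP//B3LYP-D3(BJ)/def2-SVP raises the barrier, counted from the separated molecules, by 2.4 kcal/mol.

Next, another functional on that basis set. Here the step has a barrier of 12.4 kcal/mol in electronic energy above the separated molecules at PBE0-D3(BJ)/def2-TZVP//B3LYP-D3(BJ)/def2-SVP in the gas phase. The two sides are then linked by a -44.2 kcal/mol reaction energy in electronic energy between the separate, relaxed molecules of the two sides at PBE0-D3(BJ)/def2-TZVP//B3LYP-D3(BJ)/def2-SVP in the gas phase. In electronic energy in the gas phase, the change from B3LYP-D3(BJ)/def2-SVP to PBE0-D3(BJ)/def2-TZVP//B3LYP-D3(BJ)/def2-SVP moves the barrier, counted from the separated molecules, by 0.1 kcal/mol, which counts as about the same.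

Then a pair of levels that share a functional and differ in basis set. On those same geometries the first of the pair yields a barrier of 14.2 kcal/mol in electronic energy above the separated molecules at M06-2X/6-31G(d)//B3LYP-D3(BJ)/def2-SVP in the gas phase. Its companion number is a -47.1 kcal/mol reaction energy in electronic energy between the separate, relaxed molecules of the two sides at M06-2X/6-31G(d)//B3LYP-D3(BJ)/def2-SVP in the gas phase. In electronic energy in the gas phase, the change from B3LYP-D3(BJ)/def2-SVP to M06-2X/6-31G(d)//B3LYP-D3(BJ)/def2-SVP raises the barrier, counted from the separated molecules, by 1.9 kcal/mol.

Now the other member of the pair. What does it give for the same saddle point? The answer is a barrier of 17.1 kcal/mol in electronic energy above the separated molecules at M06-2X/6-311+G(d,p)//B3LYP-D3(BJ)/def2-SVP in the gas phase. Next to that goes a -40.4 kcal/mol reaction energy in electronic energy between the separate, relaxed molecules of the two sides at M06-2X/6-311+G(d,p)//B3LYP-D3(BJ)/def2-SVP in the gas phase. In electronic energy in the gas phase, the change from B3LYP-D3(BJ)/def2-SVP to M06-2X/6-311+G(d,p)//B3LYP-D3(BJ)/def2-SVP raises the barrier, counted from the separated molecules, by 4.9 kcal/mol.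

One level remains. The saddle point now sits at a barrier of 15.7 kcal/mol in electronic energy above the separated molecules at ωB97X-D/def2-SVP//B3LYP-D3(BJ)/def2-SVP in the gas phase. For the two sides I note a -47.4 kcal/mol reaction energy in electronic energy between the separate, relaxed molecules of the two sides at ωB97X-D/def2-SVP//B3LYP-D3(BJ)/def2-SVP in the gas phase. In electronic energy in the gas phase, the change from B3LYP-D3(BJ)/def2-SVP to ωB97X-D/def2-SVP//B3LYP-D3(BJ)/def2-SVP raises the barrier, counted from the separated molecules, by 3.5 kcal/mol.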